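Notes to self on the allyl shift in `CCO[C:5]([O:3][CH2:6][CH:9]=[CH2:4])=[CH2:7]`, which ends as `CCO[C:5](=[O:3])[CH2:7][CH2:4][CH:9]=[CH2:6]`.

Start with what sits where. C5 carries three things: the ethoxy group, the oxygen O3, and a double bond to the terminal methylene C7. O3 is joined to the methylene C6, C6 to C9, and C9 is doubly bonded to the terminal methylene C4. That makes a chain of six atoms, C7, C5, O3, C6, C9, C4, with a double bond at each end and the O3-C6 single bond in the middle. The ethoxy group is only a spectator on C5; it is there unchanged on both sides.

Now the bookkeeping between the two drawings. C7-C4 forms, joining the two terminal methylene carbons. O3-C6 breaks. C5-O3 rises to a double bond, which gives the carbonyl of the ethyl ester in the product. C7-C5 drops to a single bond. C6-C9 rises to a double bond, and C9-C4 drops to a single bond, so the terminal alkene of the product lies at the other end of the allyl unit. One bond forms, one breaks, four change order, all in the same step.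

At the saddle point the reacting atoms form a ring of six atoms, and its shape is a chair. That geometry, along with the minima on both sides, was optimised at B3LYP-D3(BJ)/def2-SVP in the gas phase; every other level below is a single point on those geometries.

Questions I want answered. How high is the barrier at the level of the geometry? What does each of the other four levels do to that number, and by how much?

Convention before any number: energies are given in electronic energy at B3LYP-D3(BJ)/def2-SVP in the gas phase, unless something else is named, and a barrier is counted from the reactant at its lowest located minimum.

Shifts, starting with the same level stripped of its dispersion term: in electronic energy in the gas phase, the change from B3LYP-D3(BJ)/def2-SVP to B3LYP/def2-SVP//B3LYP-D3(BJ)/def2-SVP raises the barrier, counted from the reactant at its lowest located minimum, by 2.0 kcal/mol. Next level in my order: in electronic energy in the gas phase, the change from B3LYP-D3(BJ)/def2-SVP to M06-2X/6-311+G(d,p)//B3LYP-D3(BJ)/def2-SVP raises the barrier, counted from the reactant at its lowest located minimum, by 4.5 kcal/mol. Then the two with the triple-zeta basis set: in electronic energy in the gas phase, the change from B3LYP-D3(BJ)/def2-SVP to PBE0-D3(BJ)/def2-TZVP//B3LYP-D3(BJ)/def2-SVP raises the barrier, counted from the reactant at its lowest located minimum, by 1.3 kcal/mol. And for the fourth, in electronic energy in the gas phase, the change from B3LYP-D3(BJ)/def2-SVP to ωB97X-D/def2-TZVP//B3LYP-D3(BJ)/def2-SVP raises the barrier, counted from the reactant at its lowest located minimum, by 4.9 kcal/mol.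

The barriers themselves, same order of levels, for copying later: on the geometries optimised at B3LYP-D3(BJ)/def2-SVP, the saddle point's and those of the minima on both sides, the barrier in electronic energy above the reactant at its lowest located minimum in the gas phase comes to 20.1 kcal/mol at B3LYP-D3(BJ)/def2-SVP, 22.2 kcal/mol at B3LYP/def2-SVP, 24.7 kcal/mol at M06-2X/6-311+G(d,p), 21.4 kcal/mol at PBE0-D3(BJ)/def2-TZVP and 25.0 kcal/mol at ωB97X-D/def2-TZVP.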